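The bonds to be made and broken are labelled in `COC(=O)CC[CH2:3][C:5](=O)[N:8]=[N+:9]=[N-:6]>>COC(=O)CC[CH2:3][N:8]=[C:5]=O.[N:9]#[N:6]`: C3-N8 has to form, while C3-C5 and N8-N9 have to break. As drawn, from left to right, this step is a Curtius rearrangement.

The starting material is an unbranched chain with a functional group at each end. One end is a methyl ester. That group takes part in none of the bond changes: its atoms carry no labels, and it is drawn alike on both sides of the arrow. Two unlabelled methylene groups lead from the ester carbonyl carbon to C3, itself a methylene carbon with two hydrogens. The other end is an acyl azide. C5 is its carbonyl carbon, bonded to C3, to N8 by a single bond, and to its oxygen by a double bond. From there the azide runs on as a chain of three nitrogens, N8, N9 and N6, joined by two double bonds, with the formal plus charge on N9 and the formal minus charge on N6.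

In the organic product, C3 keeps its two hydrogens and now bears N8 where it bore C5. C5-N8 rises to a double bond, and C5 now has two double bonds, one to N8 and one to its oxygen: the chain ends in an isocyanate group. N9 and N6 leave as a separate molecule, molecular nitrogen, with N9-N6 now a triple bond and the formal charges of the azide gone.

On geometries from B3LYP-D3(BJ)/def2-SVP throughout: electronic energies in the gas phase, with barriers from the reactant at its lowest located minimum. This step's barrier is 31.9 kcal/mol at M06-2X/def2-TZVP and 28.0 kcal/mol at ωB97M-V/def2-TZVP: it moves by -3.9 kcal/mol. For that change the class's median is -3.8 kcal/mol over 203 steps computed alike; eight of ten lie between -4.3 kcal/mol and -3.4 kcal/mol; this step lies inside that span. Add the class's median to a barrier at M06-2X/def2-TZVP: in eight of ten or more of these steps the sum lay within 0.5 kcal/mol of the barrier at ωB97M-V/def2-TZVP; on a next step of the class allow for as much. Held against this step: the sum, 28.1 kcal/mol, lies 0.1 kcal/mol from the barrier at ωB97M-V/def2-TZVP, 28.0 kcal/mol: inside the allowance.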